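The nitrone `CC/[CH:9]=[N+:8](/C)[O-:5]` carries an ethyl group on C9 and a methyl group on N8, with the formal positive charge on N8 and the formal negative charge on O5. The alkene `NC(=O)[CH:7]=[CH2:1]` carries a carbamoyl group on C7, and its other end, C1, is an unsubstituted methylene. The product drawn from these two is `CC[C@H:9]1[N:8](C)[O:5][CH2:1][C@H:7]1C(N)=O`. The step drawn here, read from left to right, is a 1,3-dipolar cycloaddition of a nitrone to an alkene. Two bonds form: C9-C7 forms between the nitrone carbon and the alkene carbon bearing the carbamoyl group, and O5-C1 forms between the nitrone oxygen and the methylene end. C9-N8 drops to a single bond, and C7-C1 drops to a single bond. At the saddle point the reacting atoms C9, N8, O5, C1 and C7 form a ring of five atoms, and the shape is exo, with carbamoyl as the reference group; that group's carbonyl is s-trans to the reacting C7-C1 double bond. The product holds these atoms in one new ring, with N8 and O5 uncharged, and C9 and C7 are drawn as stereocentres. Both barriers count from the separated molecules, at B3LYP-D3(BJ)/def2-SVP in the gas phase, with geometries and harmonic frequencies of that level; in this class two molecules meet at the saddle point. Zero-point energy is what a molecule's vibrations keep at absolute zero; a barrier takes in its change from starting point to saddle point. This step's barrier goes from 7.1 kcal/mol in electronic energy to 8.9 kcal/mol with zero-point energy: by +1.8 kcal/mol. 319 steps of the class are counted: their median correction is +1.6 kcal/mol, and four of five run from +1.2 kcal/mol to +1.9 kcal/mol; this step's correction lies inside that range. With 1.6 kcal/mol added, the electronic barrier met the barrier with zero-point energy within 0.4 kcal/mol in at least four of five counted steps; the same serves for a further step of the class. Here: 7.1 kcal/mol plus 1.6 kcal/mol makes 8.7 kcal/mol, against 8.9 kcal/mol computed: 0.2 kcal/mol apart, inside the margin.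

How often such an estimate holds was counted on some computed cases of the class; for further cases it may hold less often.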